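In the step `FC(F)(F)[C:7]([CH+:8][C:6](c1ccccc1)=[CH2:5])=[CH2:1]>>FC(F)(F)[C:7]1=[CH:8][C+:6](c2ccccc2)[CH2:5][CH2:1]1`, the reacting chain has five carbons, and its two methylene ends, C1 and C5, carry only hydrogen. The substituents sit on the atoms next to these ends: C7, bonded to C1, bears the trifluoromethyl group, and C6, bonded to C5, bears the phenyl group. Between C7 and C6 stands C8, the cationic carbon of the reactant, which carries one hydrogen. In the product, C1, C5, C6, C8 and C7 make up a five-membered ring, and the cationic carbon is now C6, which still holds the phenyl group. The step drawn here, read from left to right, is a 4 pi electrocyclic ring closure of a pentadienyl cation.

Reading the two drawings against each other gives the bond changes. C5-C1 forms, and the new ring closes through it. No drawn bond breaks. C7-C1 drops to a single bond, C5-C6 drops to a single bond, and C8-C7 rises to a double bond. Charges are IAO charges and bond orders are Wiberg bond orders in the IAO basis, at B3LYP-D3(BJ)/def2-SVP. Several questions now stand open. How close are the two methylene ends at the transition state? How far has the new bond come there, and how do the drawn double bonds stand at that point? The two ends have different groups beside them, so do their charges differ as the ring closes? How high is the barrier, and where does the step end?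

The optimised structures place C5-C1 at 2.61 Å at the transition state, and subsequently C5-C1 at 1.54 Å at the product end of the path. The new bond appears as C5-C1 with a bond order of 0.25 at the transition state, and C5-C1 stands at 14% of its change in bond order. Among the bonds whose drawn order changes, the same structure has C8-C7 with a bond order of 1.39, C5-C6 with a bond order of 1.47 and C7-C1 with a bond order of 1.51. The saddle point is early. The two methylene ends start with C5 with a charge of -0.12 e at the reactant end of the path and C1 with a charge of -0.12 e. The same two atoms then carry C5 with a charge of -0.15 e at the transition state and C1 with a charge of -0.13 e.

What remains is the energy of the closure. Barriers are counted from the reactant at its lowest located minimum; unless something else is named they are given in free energy (low modes after Grimme, 1 atm), in the gas phase, at ωB97X-D/def2-TZVP//B3LYP-D3(BJ)/def2-SVP. For the climb to the transition state, the calculation gives a barrier of 1.3 kcal/mol in free energy (low modes after Grimme, 1 atm) above the reactant at its lowest located minimum at ωB97X-D/def2-TZVP//B3LYP-D3(BJ)/def2-SVP in the gas phase. A continuum treatment of the medium enters as well: going from the gas phase to the SMD (solvation model based on density) continuum model of acetonitrile at B3LYP-D3(BJ)/def2-SVP, in electronic energy, moves the barrier, counted from the reactant at its lowest located minimum, by 0.0 kcal/mol, which counts as about the same. The step ends with a -45.0 kcal/mol reaction energy in free energy (low modes after Grimme, 1 atm) between the separate, relaxed molecules of the two sides at ωB97X-D/def2-TZVP//B3LYP-D3(BJ)/def2-SVP in the gas phase.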